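Notes to self, one step only, starting at the reactant end of the path, where the chain is still open: `O=[C:2]=[C:1](C1CCCC1)/[CH:3]=[CH:5]\[CH:6]=[CH2:9]>>O=[C:2]1[CH2:9][CH:6]=[CH:5][CH:3]=[C:1]1C1CCCC1`.

The step drawn here, read from left to right, is a six-electron ring closure of a dienylketene to a cyclohexa-2,4-dienone.

Reading the left side atom by atom. C2 is the ketene carbon, with a double bond to oxygen and a double bond to C1. C1 carries the cyclopentyl ring and is joined to C3. From C3 the chain runs on through C5 and C6 to C9, the methylene end, with double bonds drawn between C3 and C5 and between C6 and C9. So C2 and C9 are the two ends of the chain, and joining them closes a ring.

On the right side, C2 is bonded to oxygen, C1 and C9. The drawn product has a six-membered ring, with the cyclopentyl ring as a substituent on it.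

Now bond by bond. C2-C9 forms, and it is the one new bond. Nothing breaks. C1-C3 rises to a double bond, and C5-C6 rises to a double bond. C2-C1 drops to a single bond, C3-C5 drops to a single bond, and C6-C9 drops to a single bond. No hydrogen moves: C9 has two on both sides of the arrow, and C3, C5 and C6 have one each. The oxygen stays on C2 and the cyclopentyl ring stays on C1.

Housekeeping for what comes next. For these notes, what follows is electronic energy at B3LYP-D3(BJ)/def2-SVP in the gas phase wherever nothing else is named, with each barrier counted from the minimum at the reactant end of the path. The charges are IAO charges and the bond orders are of Wiberg's kind, in the IAO basis.

C2-C9 is the bond to keep an eye on. Where do C2 and C9 stand at the point I note on the climb? 24% into the stretch of the path in which the bonds change, the electronic energy at B3LYP-D3(BJ)/def2-SVP in the gas phase stands at 5.6 kcal/mol above the minimum at the reactant end of the path; C2-C9 is 2.39 Å long (bond order 0.15).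

How high is the top of the climb between the open chain and the ring? The calculation gives a 6.6 kcal/mol barrier in electronic energy above the minimum at the reactant end of the path at B3LYP-D3(BJ)/def2-SVP in the gas phase, next to a 9.7 kcal/mol barrier in electronic energy above the minimum at the reactant end of the path at ωB97M-V/def2-TZVP//B3LYP-D3(BJ)/def2-SVP in the gas phase.

Where on the path does the transition state lie? The transition state comes at 38% of the stretch of the path in which the bonds change, and judged by how far the bond changes have come, the transition state is early.

How many stages does the path have? The path has a single stage.

At what place does the new bond C2-C9 pass the middle of its change? C2-C9 reaches half of its change at 54% of the stretch of the path in which the bonds change.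

And where does C2-C9 stand at the far point I note? 96% into the stretch of the path in which the bonds change, the electronic energy at B3LYP-D3(BJ)/def2-SVP in the gas phase stands at 22.7 kcal/mol below the minimum at the reactant end of the path; C2-C9 is 1.64 Å long (bond order 0.91).

At 96% of that stretch the path is not yet at its end: the energy there lies 10.9 kcal/mol above the minimum at the product end of the path. The calculation puts the whole step at a reaction energy of -33.6 kcal/mol in electronic energy between the minima at the two ends of the path at B3LYP-D3(BJ)/def2-SVP in the gas phase.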